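Which groups sit on the reacting atoms? The drawing has to answer that: `N#C/[CH:8]=[CH:2]\[CH:9]=[CH2:5].C[C:6]#[C:7]C#N>>C[C:6]1=[C:7](C#N)[CH2:5][CH:9]=[CH:2][C@@H:8]1C#N`. C8 carries a cyano group, and C5 is a bare methylene end. C7 carries a cyano group, and C6 carries a methyl group. C5-C7 and C8-C6 are the new bonds. C9-C2 rises to a double bond, while C5-C9 and C2-C8 each drop to a single bond and C6-C7 drops from a triple to a double bond. The product `CC1=C(C#N)CC=C[C@@H]1C#N` has a ring of six atoms.

The step drawn here, read from left to right, is a Diels-Alder reaction with an alkyne as the dienophile.

How high should the barrier be? The forecaster judged both partners to be electron-poor and expected a weak orbital interaction. It reasoned that the barrier would sit near that of a plain diene and alkyne, perhaps slightly lower through the pull of the alkyne's cyano group. It expected the cyano group on C8 to hinder that terminus. It judged the placing of the two cyano groups to be the less favoured orientation. It expected the alkyne to make a tighter transition state. These points should push the barrier up. The forecaster expected the trade of two pi bonds for two sigma bonds to release much energy, and it expected the lost conjugation of the cyano group on C8 to offset part of that.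

What has to be fixed before any number means anything? The setting, unless another is named: electronic energy, ωB97M-V/def2-TZVP//B3LYP-D3(BJ)/def2-SVP, the gas phase, with a barrier measured from the separated molecules. The calculation finds a 26.5 kcal/mol barrier at ωB97M-V/def2-TZVP//B3LYP-D3(BJ)/def2-SVP in the gas phase, in electronic energy, above the separated molecules. The blind forecast of 28.0 kcal/mol for the barrier in electronic energy above the separated molecules at ωB97M-V/def2-TZVP//B3LYP-D3(BJ)/def2-SVP in the gas phase turned out 1.5 kcal/mol too high, which counts as a hit.

Is bare electronic energy the right quantity to quote? Zero-point energy brings a 27.8 kcal/mol barrier at ωB97M-V/def2-TZVP//B3LYP-D3(BJ)/def2-SVP in the gas phase, in electronic energy with zero-point energy, above the separated molecules. The enthalpy of activation is the enthalpy difference between the saddle point and the starting point: electronic energy plus zero-point energy, thermal energy and the pressure-volume term. Enthalpy yields a 27.0 kcal/mol barrier at ωB97M-V/def2-TZVP//B3LYP-D3(BJ)/def2-SVP in the gas phase, in enthalpy, above the separated molecules. Free energy, treated harmonically, yields a 39.9 kcal/mol barrier at ωB97M-V/def2-TZVP//B3LYP-D3(BJ)/def2-SVP in the gas phase, in free energy (harmonic, 1 atm), above the separated molecules. The Grimme treatment of the low modes gives a 40.3 kcal/mol barrier at ωB97M-V/def2-TZVP//B3LYP-D3(BJ)/def2-SVP in the gas phase, in free energy (low modes after Grimme, 1 atm), above the separated molecules. A change of standard state brings a 38.0 kcal/mol barrier at ωB97M-V/def2-TZVP//B3LYP-D3(BJ)/def2-SVP in the gas phase, in free energy (harmonic, 1 M), above the separated molecules, and with the Grimme treatment a 38.4 kcal/mol barrier at ωB97M-V/def2-TZVP//B3LYP-D3(BJ)/def2-SVP in the gas phase, in free energy (low modes after Grimme, 1 M), above the separated molecules.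

From where is the count made? So far it has started at the separated molecules. The partners also form a complex at the reactant end of the path, and from that minimum the climb comes out as a 29.5 kcal/mol barrier at ωB97M-V/def2-TZVP//B3LYP-D3(BJ)/def2-SVP in the gas phase, in electronic energy, above the complex of the two partners. In harmonic free energy the same zero brings a 33.2 kcal/mol barrier at ωB97M-V/def2-TZVP//B3LYP-D3(BJ)/def2-SVP in the gas phase, in free energy (harmonic, 1 atm), above the complex of the two partners. Counted from the complex of the two partners the barrier in electronic energy at B3LYP-D3(BJ)/def2-SVP in the gas phase is 4.9 kcal/mol higher than counted from the separated molecules. The depth of the complex is no sharp number here: in a double-zeta basis close partners borrow each other's basis functions, and that lowers both the complex and the transition state by a few kcal/mol against the separated molecules.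

Where does the step lead? The step shows a reaction energy of -50.2 kcal/mol at B3LYP-D3(BJ)/def2-SVP in the gas phase, in electronic energy, between the minima at the two ends of the path. It also shows a reaction energy of -55.4 kcal/mol at ωB97M-V/def2-TZVP//B3LYP-D3(BJ)/def2-SVP in the gas phase, in electronic energy, between the minima at the two ends of the path. It further has a reaction energy of -58.5 kcal/mol at ωB97M-V/def2-TZVP//B3LYP-D3(BJ)/def2-SVP in the gas phase, in electronic energy, between the separate, relaxed molecules of the two sides. The blind forecast of -52.0 kcal/mol for the reaction energy in electronic energy between the separate, relaxed molecules of the two sides at ωB97M-V/def2-TZVP//B3LYP-D3(BJ)/def2-SVP in the gas phase turned out 6.5 kcal/mol too high.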